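`C/[N:4]=[CH:9]/[CH:2]=[C:8](/c1cccc(C#N)c1)[CH3:3]>>C[NH:4]/[CH:9]=[CH:2]\[C:8](c1cccc(C#N)c1)=[CH2:3]`

`C/[N:4]=[CH:9]/[CH:2]=[C:8](/c1cccc([N+](=O)[O-])c1)[CH3:3]>>C[NH:4]/[CH:9]=[CH:2]\[C:8](c1cccc([N+](=O)[O-])c1)=[CH2:3]`

The two reactions shown share their class: either one, taken from left to right as drawn, is a [1,5] sigmatropic shift of hydrogen from a methyl group, cis to the imine carbon and facing the lone pair of nitrogen, to the nitrogen of a 1-azadiene, giving a dienamine.

The 3-cyanophenyl member and the 3-nitrophenyl member share one skeleton: a chain of five heavy atoms, N4, C9, C2, C8 and C3, with a methyl group on N4 and a substituted phenyl ring on C8, and this skeleton stands on both sides of each reaction. On the left-hand side of either member stands the azadiene, with H3 on the methyl carbon C3. On the right-hand side stands the dienamine, with the former H3 on N4 and C3 as a methylene end. The right-hand side has the H3-N4 bond, which the left-hand side lacks, and the H3-C3 bond is gone. Within the chain, C3-C8 rises to a double bond and C2-C9 rises to a double bond, while C8-C2 drops to a single bond and C9-N4 drops to a single bond. The one group that is changed is the substituent on the phenyl ring: a cyano group in the 3-cyanophenyl member, a nitro group in the 3-nitrophenyl member. The ring is bonded to C8, an atom whose bonds change, and on both sides the changed group stands further off, on the ring carbon two ring bonds away from the carbon attached to C8.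

The reaction energies compared are electronic ones, for the gas phase; lower means further towards the negative; at 1.0 kcal/mol or less apart, two reaction energies are too close to call; structures are not part of the comparison: reactants and products are those optimised at B3LYP-D3(BJ)/def2-SVP for both levels; right-hand side less left-hand side, taken between the reactant and the product, each at its lowest located minimum: that is either member's reaction energy. At M06-2X/def2-TZVP, 3.4 kcal/mol is computed as the reaction energy of the 3-cyanophenyl member, 0.8 kcal/mol as that of the 3-nitrophenyl member: a difference of 2.6 kcal/mol, and the 3-nitrophenyl member lies lower. The 3-cyanophenyl member has a reaction energy of 4.0 kcal/mol at ωB97M-V/def2-TZVP, the 3-nitrophenyl member one of 1.7 kcal/mol: a difference of 2.3 kcal/mol, and the 3-nitrophenyl member lies lower. The difference, the 3-nitrophenyl member's reaction energy less the 3-cyanophenyl member's, is itself a reaction energy: that of a formal exchange, the 3-nitrophenyl member's reaction run forwards and the 3-cyanophenyl member's run backwards. The step from M06-2X/def2-TZVP to ωB97M-V/def2-TZVP changes the reaction energy of the 3-cyanophenyl member by +0.6 kcal/mol and that of the 3-nitrophenyl member by +0.9 kcal/mol; with its sign, the difference is -2.6 kcal/mol before and -2.3 kcal/mol after the change, 0.3 kcal/mol apart. The count for this class covers 163 pairs built from 135 reactions: one reaction energy shifts by 1.0 kcal/mol and a pair's difference by 0.3 kcal/mol (median sizes); in eight pairs out of ten the difference changes by 0.6 kcal/mol at most; 125 pairs can be ranked at M06-2X/def2-TZVP, and at ωB97M-V/def2-TZVP the ranking is unchanged in 117, reversed in none and lost, as too close, in 8; the pairs counted for the class include this pair. For one more pair from the class, the difference at M06-2X/def2-TZVP is kept as the estimate at ωB97M-V/def2-TZVP, with 0.6 kcal/mol either way covering eight cases out of ten; of the 125 ranked pairs the ranking survives in 117; a difference changes by 0.3 kcal/mol in the median, a reaction energy on its own shifts by 1.0 kcal/mol: at least twice as much; the counts compare one setting with the other and give no verdict on either level. For this pair the rule is off by 0.3 kcal/mol, a miss within the 0.6 kcal/mol that covers eight pairs in ten; the ranking is the same both times: the 3-nitrophenyl member lies lower at M06-2X/def2-TZVP and at ωB97M-V/def2-TZVP.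

How often such an estimate holds was counted on some computed cases of the class; for further cases it may hold less often.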